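How far along its path does the saddle point of this step lie, and how does that compare with other steps of its kind?

Let us start at the reactant end of the path, where every bond is still as drawn on the left of this reaction: `CCC[C:7](=[C:5]=[O:4])[C:8](C)=[O:3].[CH:2]#[CH:9]>>CCC[c:7]1[c:5](=[O:4])[cH:9][cH:2][o:3][c:8]1C`. The step drawn here, read from left to right, is a [4+2] cycloaddition of an alpha-oxoketene with an alkyne to a 4H-pyran-4-one.

Take the ketene partner atom by atom. C5 is the central carbon of the ketene unit: it carries a double bond to O4 and a double bond to C7, and nothing else. C7 carries a propyl group and is joined by a single bond to C8. C8 is a carbonyl carbon: it carries a methyl group and a double bond to O3. Read along the skeleton, O3, C8, C7 and C5 make a chain of four atoms, with a double bond at each end of it and a single bond in the middle. The other partner is the alkyne: C2 and C9 are joined by a triple bond, and each carries one hydrogen and no other group.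

Now look at the right side. The two ends of the chain, O3 and C5, pick up the two alkyne carbons: O3-C2 forms, and C5-C9 forms. Those are the two new bonds, and no bond breaks outright. The closure gives a ring of six atoms, which read around are C7, C5, C9, C2, O3 and C8. Inside that ring the drawn bonds shift. C8-C7 rises to a double bond. O3-C8 drops to a single bond, and so does C7-C5. C2-C9 drops from a triple to a double bond. O4 stays on C5 as a carbonyl oxygen, and in the product C5 stands between C7 and C9. The groups stay where they were: the propyl group on C7, the methyl group on C8, and one hydrogen each on C2 and C9. So of the four atoms that take part in the new bonds, O3 is attached to the carbon with the methyl group, C5 to the carbon with the propyl group, and C2 and C9 carry hydrogen alone.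

Counted from the complex of the two partners, the energies are electronic, at B3LYP-D3(BJ)/def2-SVP in the gas phase; how far a bond has come is measured by the share made of its change in Wiberg bond order from end to end of the path. This step's barrier is 21.2 kcal/mol and its reaction energy -62.8 kcal/mol. At the saddle point O3-C2 measures 2.18 Å (bond order 0.19) and C5-C9 measures 2.08 Å (bond order 0.33). 23%: so far, on the mean, the two forming bonds have come at the saddle point; over 286 steps of the class, computed alike, the median is 24%, and the middle eight tenths run from 15% to 27%: this step lies inside that span. Up to a reaction energy of -58.4 kcal/mol, their median, these steps make up the more downhill half, with saddle points at a median of 23%; the other half at 25%: in this class the bonds have come less far at the saddle points of the more downhill steps; this step is of the more downhill half. Three classes computed alike, in the order of their median reaction energies, each with that median and with the median of how far the bonds have come at its saddle points: this step's class, 286 steps: -58.4 kcal/mol, 24%; a hetero-Diels-Alder reaction of a diene with a heterodienophile, 617 steps: -15.4 kcal/mol, 43%; an uncatalysed transfer of two hydrogens from an alcohol to a carbonyl group, 125 steps: +6.0 kcal/mol, 51%. Of every 100 steps of this step's class 0 have the bond in O3-C2's place further along at the saddle point, 66 the one in C5-C9's place, and in 34 the two are level or no call can be made; for this step no call can be made. A next step of this step's class has 9 points to allow for around the class's median: eight of ten or more of its steps keep within that; less far the more downhill that next step is.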